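The forecaster thought at once of a three-membered ring that opens while a hydrogen shifts to the neighbouring carbon. The reactant is `[H]/N=[C:4]1/[CH2:2][C:8]1(C)/C=N/[H]`, the product `[H]\N=[CH:4]/[CH:2]=[C:8](C)/C=N/[H]`.

What do the drawn structures show? In the reactant C2, C4 and C8 make up the ring. C4 bears an exocyclic imine group. C8 bears a methyl group and a second imine group. C2 bears H2. In the product the ring is gone and the carbons stand in an open chain. C8-C4 breaks, C2-H2 breaks and C4-H2 forms. C8-C2 rises to a double bond. The reacting atoms C2, H2, C4 and C8 make a ring of four atoms at the saddle point.

How high did the forecaster put the barrier? The forecaster reasoned that a hydrogen shift tied to the cleavage of a carbon-carbon single bond is a demanding motion. It mistakenly thought that the imine group on C4 would spread out the electron density gathering at C4 as the ring bond loosens; that density would lie in a σ orbital of the imine carbon itself, out of conjugation with the C=N π bond. It reasoned that the imine and methyl groups on C8 would stabilise radical or cationic character at that carbon. The barrier was expected to come out below that of an unsubstituted cyclopropane isomerisation because of these groups, which the forecaster took to be conjugating.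

What geometry did it picture? The forecaster expected the ring bond C8-C4 to be well stretched at the transition state. It expected H2 to sit roughly between its two carbons, with the C2-H2 bond stretched accordingly.

Where did it place the transition state? The forecaster argued that opening of the ring and conjugation in the open chain would make the step strongly downhill, and it thought that this should pull the geometry toward the reactant side. It reasoned that a hydrogen transfer between two carbons is by its nature a tight and roughly symmetric event. Weighing the two, the forecaster concluded that the transition state would be central.

What does the geometry of the saddle point look like? The calculation gives C2-H2 at 1.54 Å and C8-C4 at 1.59 Å and C4-H2 at 1.17 Å at the transition state.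

How far has each bond changed there? A word on the quantities is needed: the charges are IAO charges and the bond orders are of Wiberg's kind, in the IAO basis, at B3LYP-D3(BJ)/def2-SVP on the data set's geometries. The calculation gives a C2-H2 bond order of 0.25 at the transition state, a C4-H2 bond order of 0.60 and a C8-C4 bond order of 0.75. For the hydrogen's two bonds, C2-H2 has made 74% of its change in bond order, and C4-H2 has made 65% of its change in bond order. For the ring bond, C8-C4 has made 16% of its change in bond order. On the two breaking bonds: at the transition state, C8-C4 is less advanced than C2-H2. The calculation also finds that on average the three forming and breaking bonds stand at 51% of their change in bond order at the transition state.

Where does the charge sit? The calculation puts 0.25 e on H2 and -0.23 e on C2.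

How are the energies counted? The convention is this: unless something else is named, an energy here is an electronic energy at B3LYP-D3/TZVP in the gas phase, and a barrier is counted from the reactant as the data set optimised it on its own. Bond orders and charges are ours, at B3LYP-D3(BJ)/def2-SVP on the geometries of the RGD1 data set; the energies are that set's own, at B3LYP-D3/TZVP; the set assigned the saddle point to this reaction with a trained classifier, and it reports no path followed from it at a DFT level. The data set lists this step in the opposite direction: the side told here as the reactant is the one that it lists as the product, and the barrier told here is counted from the data set's own energies of the saddle point and of that side.

How high is the climb? The calculation gives a barrier of 78.3 kcal/mol in electronic energy at B3LYP-D3/TZVP in the gas phase (above the reactant as the data set optimised it on its own).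

How do the two sides compare? The calculation gives a reaction energy of -22.1 kcal/mol in electronic energy at B3LYP-D3/TZVP in the gas phase (between the molecules of the two sides, each as the data set optimised it on its own).

And the way back? It meets a 100.4 kcal/mol reverse barrier in electronic energy at B3LYP-D3/TZVP in the gas phase (above the product as the data set optimised it on its own).

What became of the forecast, item by item? On the barrier: the blind forecast of 48.0 kcal/mol for the barrier in electronic energy at B3LYP-D3/TZVP in the gas phase (above the reactant as the data set optimised it on its own) was 30.3 kcal/mol too low.

On the bond from C2 to the hydrogen: the blind forecast of 1.32 Å for C2-H2 at the transition state was 0.22 Å too short.

On the ring bond: the forecast of 2.05 Å for C8-C4 was 0.46 Å too long.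

On the position of the saddle point: the blind forecast that the transition state would be central holds: the saddle point is central.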